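The bonds to be made and broken in `CC(=O)[C:2]1=[CH:9][CH2:6][C:5](=O)[O:4][CH2:1]1>>CC(=O)[C:2]([CH:9]=[CH2:6])=[CH2:1].O=[C:5]=[O:4]` are these: none is made between atoms unbonded on the left, and C6-C5 and C1-O4 are broken. The step drawn here, read from left to right, is a retro-hetero-Diels-Alder loss of carbon dioxide from a 3,6-dihydro-2-pyranone to a diene. The reactant `CC(=O)[C:2]1=[CH:9][CH2:6][C:5](=O)[O:4][CH2:1]1` is a six-membered ring of five carbons and one oxygen, a cyclic ester with an acetyl group on its alkene. On the product side stand two molecules: the open-chain ketone `[CH2:6]=[CH:9][C:2](=[CH2:1])C(C)=O`, which carries the diene, and carbon dioxide `O=[C:5]=[O:4]`. In the ring, C5 carries the carbonyl oxygen and is joined to O4 by a single bond; the O4-C5 bond rises to a double bond, and C5 leaves with its two oxygens as carbon dioxide. C6 is a ring methylene carbon bonded to C9; once it has lost C5, the C6-C9 bond rises to a double bond. C1 is a ring methylene carbon bonded to C2; once it has lost O4, the C2-C1 bond rises to a double bond. The ring double bond lies between C9 and C2, and the C9-C2 bond drops to a single bond, the central link of the diene. C2 bears the acetyl group, C9 bears one hydrogen, and C1 and C6 are the methylene ends of the diene. All energies are electronic energies in the gas phase; both levels are run on one set of geometries, from B3LYP-D3(BJ)/def2-SVP; each reaction energy is taken between the separate, relaxed molecules of the two sides. The reaction energy of this step is 2.1 kcal/mol at B3LYP/def2-SVP, 6.0 kcal/mol at B3LYP-D3(BJ)/def2-SVP; the shift is +3.9 kcal/mol. For this class (492 counted steps), the same change of level shifts the reaction energy by +4.3 kcal/mol in the median, by +3.6 kcal/mol to +5.9 kcal/mol in eight of ten; this step is among those counted and lies inside that span. For a further step of this class, the estimate of the reaction energy at B3LYP-D3(BJ)/def2-SVP is the value at B3LYP/def2-SVP plus 4.3 kcal/mol, usually to within 1.6 kcal/mol, as far as that span reaches from the median; such a margin covers the move from one level to the other and says nothing of the error left at the second. On this step: 2.1 kcal/mol plus 4.3 kcal/mol gives 6.4 kcal/mol; the calculation at B3LYP-D3(BJ)/def2-SVP has 6.0 kcal/mol, a gap of 0.4 kcal/mol, inside the margin.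

How often such an estimate holds was counted on some computed cases of the class; for further cases it may hold less often.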